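The diene `[CH2:4]=[CH:8]/[CH:6]=[CH:1]/OC(C)=O` carries an acetoxy group on C1, while its other end, C4, is an unsubstituted methylene. In the alkene `C/[CH:7]=[CH:2]/C#N` the cyano group sits on C2 and a methyl group on C7. Two bonds form, C4-C7 and C1-C2, so a cyclohexene ring closes. C4-C8, C6-C1 and C7-C2 each drop to a single bond, and C8-C6 rises to a double bond. At the transition state the reacting atoms form a ring of six atoms, in the exo shape.

How high is the barrier of this one saddle point, and in which kind of energy, counted from where? A convention has to be fixed before any value is quoted: barriers are counted from the separated molecules; unless something else is named they are given in electronic energy, in the gas phase, at ωB97M-V/def2-TZVP//B3LYP-D3(BJ)/def2-SVP.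

Under that convention the calculation finds a 21.2 kcal/mol barrier in electronic energy above the separated molecules at ωB97M-V/def2-TZVP//B3LYP-D3(BJ)/def2-SVP in the gas phase.

What happens once the nuclei are allowed their vibrations? Zero-point energy is the vibrational energy that a molecule keeps even in its lowest vibrational state. With it included the saddle point stands at a 23.2 kcal/mol barrier in electronic energy with zero-point energy above the separated molecules at ωB97M-V/def2-TZVP//B3LYP-D3(BJ)/def2-SVP in the gas phase.

Which value does the enthalpy take? The thermal terms lead to a 22.2 kcal/mol barrier in enthalpy above the separated molecules at ωB97M-V/def2-TZVP//B3LYP-D3(BJ)/def2-SVP in the gas phase.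

How does the free energy compare? Here the computed result is a 36.7 kcal/mol barrier in free energy (harmonic, 1 atm) above the separated molecules at ωB97M-V/def2-TZVP//B3LYP-D3(BJ)/def2-SVP in the gas phase. On the geometry's own level, going from electronic energy to free energy (harmonic, 1 atm) at B3LYP-D3(BJ)/def2-SVP in the gas phase raises the barrier, counted from the separated molecules, by 15.5 kcal/mol.

What does the treatment of the low modes do to this value? Handled the other way, they give a 37.3 kcal/mol barrier in free energy (low modes after Grimme, 1 atm) above the separated molecules at ωB97M-V/def2-TZVP//B3LYP-D3(BJ)/def2-SVP in the gas phase.

And the standard state? Changing it leaves a 35.5 kcal/mol barrier in free energy (low modes after Grimme, 1 M) above the separated molecules at ωB97M-V/def2-TZVP//B3LYP-D3(BJ)/def2-SVP in the gas phase.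

One question remains: from where is the count started? The two molecules form a complex ahead of the saddle point, and this complex is a starting point of its own. Counted from there, the same saddle point shows a 22.7 kcal/mol barrier in electronic energy above the complex of the two partners at ωB97M-V/def2-TZVP//B3LYP-D3(BJ)/def2-SVP in the gas phase. In free energy the same zero yields a 25.9 kcal/mol barrier in free energy (low modes after Grimme, 1 M) above the complex of the two partners at ωB97M-V/def2-TZVP//B3LYP-D3(BJ)/def2-SVP in the gas phase.

How far apart do the two zeros lie at the level of the geometry? There, counted from the complex of the two partners the barrier in electronic energy at B3LYP-D3(BJ)/def2-SVP in the gas phase is 3.2 kcal/mol higher than counted from the separated molecules. One caution: in a basis of this size each partner borrows the other's basis functions once the two are close, which lowers the complex and the transition state by a few kcal/mol against the separated molecules (basis-set superposition).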